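`C1CC1[N+:9](=[CH2:1])[O-:2].C[N:5]=[CH2:3]`

Which groups sit at the reacting atoms? A cyclopropyl group sits on N9 and a methyl group on N5 in the step as drawn, `C1CC1[N+:9](=[CH2:1])[O-:2].C[N:5]=[CH2:3]>>C[N:5]1[CH2:1][N:9](C2CC2)[O:2][CH2:3]1`. C1 and C3 each bear two hydrogens.

The step drawn here, read from left to right, is a 1,3-dipolar cycloaddition of a nitrone to an imine.

What are the molecules on the two sides? On the left stands the nitrone `[CH2:1]=[N+:9]([O-:2])C1CC1`, with a formal positive charge on N9 and a formal negative charge on O2. Beside it stands the imine `[CH2:3]=[N:5]C`. On the right stands one uncharged molecule, `C[N:5]1[CH2:3][O:2][N:9](C2CC2)[CH2:1]1`, a five-membered ring of N5, C1, N9, O2 and C3.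

Which bonds are new on the product side? Two bonds form: C1-N5 joins the methylene carbon of the nitrone to the imine nitrogen, and O2-C3 joins the nitrone oxygen to the methylene carbon of the imine.

Which bonds are gone? The two drawn double bonds are gone: C1-N9 drops to a single bond, and N5-C3 drops to a single bond.

Each reaction energy is the difference between the separate, relaxed molecules of the two sides: what the product side has, less what the reactant side has; geometries, harmonic frequencies and energies are all computed at B3LYP-D3(BJ)/def2-SVP in the gas phase; the class is one in which two molecules become one; free energies are for ideal gases at 298.15 K, each species at 1 atm.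

This step's reaction energy is -23.1 kcal/mol in electronic energy and -6.5 kcal/mol in free energy: a correction of +16.6 kcal/mol.

The entropy term alone comes to +13.3 kcal/mol: the product is one molecule where two moved and turned freely, and that motion is now vibration; beside the entropy term stands +3.3 kcal/mol of zero-point energy and thermal enthalpy.

Over 22,021 computed steps of every class in which two molecules become one (up to 28 non-hydrogen atoms), +18.1 kcal/mol is the median correction, and from +16.1 kcal/mol to +19.7 kcal/mol lie four in five; where no class is known, add 18.1 kcal/mol to the electronic reaction energy and keep a margin of 2.0 kcal/mol. The margin is too narrow for some kinds of joining, though, whose correction is only about 15 kcal/mol.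

In this class by itself 73 steps are counted: a median correction of +17.6 kcal/mol, with four in five from +17.0 kcal/mol to +18.6 kcal/mol; this step lies under that range.

To estimate the reaction energy in free energy of a further step of this class, add 17.6 kcal/mol to its electronic reaction energy and allow 1.0 kcal/mol (how far that range reaches from its median); both margins are on the correction between the two kinds of energy, neither on the level's own error.

On this step the coarser rule gives -5.0 kcal/mol against -6.5 kcal/mol computed: 1.5 kcal/mol apart, inside the coarser rule's margin of 2.0 kcal/mol.

The class's rule on this step: -23.1 kcal/mol plus 17.6 kcal/mol gives -5.5 kcal/mol, 1.0 kcal/mol from the computed -6.5 kcal/mol, inside the class's margin of 1.0 kcal/mol; the nearer estimate is the class's; a step beyond the end of the class's range that lies nearer the median can still lie inside the class's margin, which is that range's longer side.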